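Before any number, what do the drawn structures themselves say? The first reactant is `CC[C:9](C)=[N+:7]=[N-:8]`. Its carbon C9 carries an ethyl group and a methyl group and is joined by a double bond to N7, which bears the formal positive charge. N7 is joined in turn to the terminal N8, which bears the formal negative charge. The second reactant is `NC(=O)[CH:3]=[CH2:5]`. Here C3 carries the primary amide group and one hydrogen, and C5 is an unsubstituted methylene end. The product is `CC[C@@:9]1(C)[N:7]=[N:8][C@@H:3](C(N)=O)[CH2:5]1`, a ring of five atoms as drawn, made up of C9, N7, N8, C3 and C5.

Which bonds have to change to get there? C9-C5 forms. N8-C3 forms. C9-N7 drops to a single bond, and C5-C3 drops to a single bond. In the product both formal charges are gone, and the amide group sits on the ring carbon next to nitrogen. At the transition state the reacting atoms form a ring of five atoms, and the amide carbonyl group is s-cis to the reacting C5-C3 double bond.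

That leaves open what no drawing can tell. Where on the path does the transition state lie? How high is it? How long are the two new bonds there, and what bond orders do they have? Do the bond changes come in one stage or in several? And where do the atoms stand close to the product end?

Two conventions have to be fixed, or the numbers mean nothing. For the bonds, the bond orders are of Wiberg's kind, in the IAO basis. For the energies, energies are given in electronic energy at B3LYP-D3(BJ)/def2-SVP in the gas phase, unless something else is named, and a barrier is counted from the complex of the two partners.

The place to look is the top of the path, and the things to read there are the two distances across the closing ring. In the calculation, at 34% of the stretch of the path in which the bonds change the electronic energy at B3LYP-D3(BJ)/def2-SVP in the gas phase is 8.2 kcal/mol above the complex of the two partners, with C9-C5 at 2.19 Å (bond order 0.36), N8-C3 at 2.42 Å (0.22). Is this really the saddle point? It is: the transition state lies at 34% of the stretch of the path in which the bonds change. As a verdict on its position, judged by how far the bond changes have come, the transition state is early.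

How much does that height depend on the method? The geometry's own method yields an 8.2 kcal/mol barrier in electronic energy above the complex of the two partners at B3LYP-D3(BJ)/def2-SVP in the gas phase. A single-point energy on the same geometry yields a 9.5 kcal/mol barrier in electronic energy above the complex of the two partners at ωB97M-V/def2-TZVP//B3LYP-D3(BJ)/def2-SVP in the gas phase.

Next comes the question of timing, which needs a marker for each new bond. For the carbon-carbon bond, C9-C5 reaches half of its change at 42% of the stretch of the path in which the bonds change. For the nitrogen-carbon bond, N8-C3 reaches half of its change at 59% of that stretch. On the number of stages, along the path the bonds change in one stage.

What remains is the product end. The things to check there are whether the two ring-closing distances have come to bonding lengths and where the energy stands against the complex. The computed path has it that at 98% of the stretch of the path in which the bonds change the electronic energy at B3LYP-D3(BJ)/def2-SVP in the gas phase is 25.7 kcal/mol below the complex of the two partners, with C9-C5 at 1.57 Å (bond order 0.95), N8-C3 at 1.64 Å (0.87).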